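The reactant `CO[C@H]1[C@H](C=O)[C@@H:9]2[CH:7]=[CH:4][C@H:6]1[N:3]=[N:8]2` is a bridged bicycle whose two bridgehead carbons, C6 and C9, each bear one hydrogen and one nitrogen, N3 on C6 and N8 on C9. N3 and N8 are joined by a double bond, and C7 and C4 by another, with C7 on C9 and C4 on C6. The substituents stand one atom away from the bridgeheads: the methoxy group sits on the unlabelled ring carbon next to C6, the formyl group on the unlabelled ring carbon next to C9, and those two carbons are bonded to each other.

The step as drawn is `CO[C@H]1[C@H](C=O)[C@@H:9]2[CH:7]=[CH:4][C@H:6]1[N:3]=[N:8]2>>CO[C@H]1[C@H](C=O)[CH:9]=[CH:7][CH:4]=[CH:6]1.[N:3]#[N:8]`. As drawn, from left to right, this step is a retro-Diels-Alder loss of dinitrogen from the bridged adduct of an azine and an alkene or allene. C6-N3 and N8-C9 break, and the two nitrogens leave as dinitrogen. C6-C4 rises to a double bond, C9-C7 rises to a double bond, N3-N8 rises to a triple bond, and C7-C4 drops to a single bond. What remains is a six-membered carbon ring that carries both substituents.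

How high is the saddle point between these two ends, and what does one figure for it stand for? From where is it counted, and what do other levels of theory make of the same geometries?

Throughout, unless the sentence names something else, read every energy as electronic energy at ωB97M-V/def2-TZVP on geometries from B3LYP-D3(BJ)/def2-SVP in the gas phase and every barrier as measured from the reactant at its lowest located minimum. The calculation arrives at a barrier that comes to 9.2 kcal/mol above the reactant at its lowest located minimum, in electronic energy at ωB97M-V/def2-TZVP//B3LYP-D3(BJ)/def2-SVP in the gas phase. Only one molecule stands on the left of the arrow. The minimum at the reactant end of the path is a starting point of its own, and from it the count comes out as a barrier that comes to 9.2 kcal/mol above the minimum at the reactant end of the path, in electronic energy at ωB97M-V/def2-TZVP//B3LYP-D3(BJ)/def2-SVP in the gas phase.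

What of other levels on the same structures? In the calculation, the barrier in electronic energy above the reactant at its lowest located minimum in the gas phase, always with the saddle point and the minima on both sides as optimised at B3LYP-D3(BJ)/def2-SVP, comes to 5.8 kcal/mol at B3LYP-D3(BJ)/def2-SVP, 5.2 kcal/mol at B3LYP/6-31G(d), 5.5 kcal/mol at B3LYP-D3(BJ)/6-31G(d), 8.0 kcal/mol at M06-2X/def2-TZVP and 9.2 kcal/mol at ωB97M-V/def2-TZVP. Each entry can also be set against the level that produced the geometries. Taking the entries in turn, going from B3LYP-D3(BJ)/def2-SVP to B3LYP/6-31G(d)//B3LYP-D3(BJ)/def2-SVP, in electronic energy in the gas phase, moves the barrier, counted from the reactant at its lowest located minimum, by 0.6 kcal/mol: the two values count as about the same. Likewise, going from B3LYP-D3(BJ)/def2-SVP to B3LYP-D3(BJ)/6-31G(d)//B3LYP-D3(BJ)/def2-SVP, in electronic energy in the gas phase, moves the barrier, counted from the reactant at its lowest located minimum, by 0.3 kcal/mol: the two values count as about the same. Then, going from B3LYP-D3(BJ)/def2-SVP to M06-2X/def2-TZVP//B3LYP-D3(BJ)/def2-SVP, in electronic energy in the gas phase, raises the barrier, counted from the reactant at its lowest located minimum, by 2.2 kcal/mol.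

What does a surrounding continuum do to the saddle point relative to the reactant? Four treatments, two solvents with two models each, address that. For the first solvent, the barrier, counted from the reactant at its lowest located minimum, rises by 2.0 kcal/mol on the way from the gas phase into a conductor-like polarizable continuum model of acetonitrile, at B3LYP-D3(BJ)/def2-SVP, in electronic energy, and the barrier, counted from the reactant at its lowest located minimum, rises by 2.4 kcal/mol on the way from the gas phase into the SMD (solvation model based on density) continuum model of acetonitrile, at B3LYP-D3(BJ)/def2-SVP, in electronic energy. For the second, the barrier, counted from the reactant at its lowest located minimum, rises by 1.1 kcal/mol on the way from the gas phase into a conductor-like polarizable continuum model of toluene, at B3LYP-D3(BJ)/def2-SVP, in electronic energy, and the barrier, counted from the reactant at its lowest located minimum, rises by 1.1 kcal/mol on the way from the gas phase into the SMD (solvation model based on density) continuum model of toluene, at B3LYP-D3(BJ)/def2-SVP, in electronic energy.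

That leaves the other end of the path, the ring with its two double bonds plus dinitrogen. The path shows a -37.7 kcal/mol reaction energy between the minima at the two ends of the path, in electronic energy at B3LYP-D3(BJ)/def2-SVP in the gas phase. The step has a -39.6 kcal/mol reaction energy between the minima at the two ends of the path, in electronic energy at ωB97M-V/def2-TZVP//B3LYP-D3(BJ)/def2-SVP in the gas phase.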